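A: Two reactions as drawn: the first reaction is `C[C@@H]1O[C@H](C)[O:4][CH2:7]1>>C[C@@H]1O[C@H](C)[O+:4]=[C-:7]1.[H][H]`, the second reaction is `C/[C:8](O[CH:5]=O)=[CH:12]\N>>C[C@@:8]1([CH2:12]N)O[C:5]1=O`. Do their two barriers keep their order and their distance from each other on the way from electronic energy to free energy?

B: Structures before energies. What is the reactant of the first reaction?

A: `C[C@@H]1O[C@H](C)[O:4][CH2:7]1` is a saturated ring of five atoms, three carbons and two oxygens. One carbon sits between the two oxygens and bears a methyl group. A second methyl group stands on the carbon next to C7. C7 itself is the methylene carbon of the ring: it is bonded to O4, to that methyl-bearing carbon, and to the hydrogens H7a and H7b. The two methyl-bearing carbons are drawn as stereocentres.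

B: Which bonds change there?

A: C7-H7a breaks and C7-H7b breaks, both at the same carbon. H7a-H7b forms, and the two hydrogens leave as `[H][H]`. C7-O4 rises to a double bond. At the transition state three of the four named atoms form a ring, and a bond that changes lies outside it.

B: What remains of the ring molecule?

A: `C[C@@H]1O[C@H](C)[O+:4]=[C-:7]1`, again a ring of five atoms, with both methyl groups and both stereocentres in place. C7 bears no hydrogen at the end and is drawn with a negative formal charge. O4 is drawn with a positive one.

B: Now the second reaction.

A: `C/[C:8](O[CH:5]=O)=[CH:12]\N` is an open chain, the formate ester of an enol. C5 is the formyl carbon: it bears H5, a doubly bonded oxygen, and the ester oxygen that links it to C8. C8 bears a methyl group and is doubly bonded to C12. C12 bears an amino group and one hydrogen. The geometry of the double bond is marked in the drawing.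

B: And what changes?

A: C5-H5 breaks and C12-H5 forms: H5 passes from the formyl carbon to the end of the alkene. C8-C5 forms and closes a ring. C8-C12 drops to a single bond. The reacting atoms form a ring of four atoms at the transition state.

B: The product?

A: `C[C@@:8]1([CH2:12]N)O[C:5]1=O` holds a ring of three atoms. Its members are C8, the ester oxygen and C5, and the doubly bonded oxygen stays on C5. C8 carries the methyl group and an aminomethyl group built on C12, and it is drawn as a stereocentre, which it was not at the start.

B: Where are the two alike, read off the drawings, and where not?

A: Each starts from one uncharged molecule in which two oxygens are joined to a common carbon, and in each a carbon gives up hydrogen. The first reaction opens with a ring and keeps it; the second reaction opens with a chain and ends with a ring. Nitrogen appears in the second reaction alone. A new carbon-carbon bond appears in the second reaction alone, a new bond between two hydrogens in the first reaction alone. Formal charges are drawn in the ring product of the first reaction, none in the product of the second reaction. Much else differs besides.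

B: How do the two stand by count of molecules and by the part of hydrogen?

A: By that count, the first reaction turns one molecule into two, the second reaction one into one; in both a hydrogen is among the atoms whose bonds form or break.

B: With what method are the barriers obtained, and from where are they counted?

A: The level is ωB97M-V/def2-TZVP on geometries from B3LYP-D3(BJ)/def2-SVP in the gas phase throughout; each barrier is counted from the minimum at the reactant end of the path. Zero-point and thermal terms come from the frequencies at B3LYP-D3(BJ)/def2-SVP, at 298.15 K.

B: Then the five kinds of energy for each.

A: From electronic energy to free energy, the first reaction's barrier in kcal/mol reads 87.6, 81.1 (zero-point energy added), 81.2 (enthalpy), 81.3 (free energy, harmonic, 1 atm), 81.2 (free energy, low modes after Grimme, 1 M). From electronic energy to free energy, the second reaction's barrier in kcal/mol reads 83.8, 80.5 (zero-point energy added), 79.9 (enthalpy), 81.6 (free energy, harmonic, 1 atm), 81.2 (free energy, low modes after Grimme, 1 M).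

B: What does the zero-point energy do to each barrier?

A: In the calculation, adding zero-point energy moves the first reaction's barrier by -6.5 kcal/mol and the second reaction's by -3.3 kcal/mol: the first reaction's step is the lower by 3.2 kcal/mol.

B: And the step from enthalpy to free energy?

A: There, from enthalpy to free energy (harmonic, 1 atm) the second reaction's barrier shifts by +1.7 kcal/mol and the first reaction's by +0.1 kcal/mol; 1.6 kcal/mol lies between the two steps, and the higher one is the second reaction's.

B: Where do the two zero-point steps stand among other computed reactions of their kinds?

A: -6.5 kcal/mol is the first reaction's zero-point step; the 1,588 computed reactions in which one molecule ends as more have a median of -4.2 kcal/mol, with the first tenth at -6.1 kcal/mol and the last at -2.3 kcal/mol: it lies below the first. For its part, the second reaction's zero-point step, -3.3 kcal/mol, lies between the first and the last tenth of the 5,363 computed reactions in which one molecule stays one: median -2.2 kcal/mol, first and last tenth -3.9 kcal/mol and -0.9 kcal/mol.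

B: The final entry of each series refers to another standard state. What does that change do?

A: A move of the standard state from 1 atm to 1 M changes neither free-energy barrier: one species goes in and one saddle point comes out in each reaction.

B: Back to the opening question, then: what of order and distance?

A: Over the whole way, in electronic energy the first reaction's barrier is the higher by 3.8 kcal/mol; in free energy (low modes after Grimme, 1 M) the two are equal: the gap has closed.

B: How common is this order of the zero-point steps among pairs of this kind?

A: Here the zero-point step is the lower for the reaction whose molecule ends as more, as in 73 of 100 pairs of this kind.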